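The forecaster's first thought on seeing `N[c:8]1n[c:9](N)[c:3](N)[nH:4]1` next to `[H]/[N:4]=[C:3](\N)[C@@:9]1(N)N=[C:8]1N` was that a five-membered ring would have to shrink to a three-membered one. As drawn, C8 sits between two ring nitrogens in the starting material, one of them N4, which carries a hydrogen. In the product C8 is joined to C9, and these two carbons and the other ring nitrogen make up the small ring. C3 and N4 end up outside it as a side arm with an amino group on C3. On the bond list, C8-C9 forms and N4-C8 breaks. The labelled reaction is `N[c:9]1n[c:8](N)[nH:4][c:3]1N>>[H]/[N:4]=[C:3](\N)[C@@:9]1(N)N=[C:8]1N`.

The forecaster pictured C8 walking across from N4 to C9, and it reasoned that such a shift of a carbon would be orbitally awkward and would demand plenty of energy. The forecaster argued that the delocalisation of the ring and of its three amino lone pairs would be destroyed on the way. It thought that the small ring with its internal double bond would be costly, so that the step should run strongly against the energy gradient. From this the forecaster inferred that the transition state would look like the product. The new bond was expected to be already fairly short there, while the old bond to N4 was expected to be stretched but still within reach, since C8 would bridge both atoms. The forecaster thought that the amino groups on C8 and C9 could help somewhat by lone-pair donation, but it judged that they could not make up for what would be given away.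

Now to the computed path, starting with the geometry. At the saddle point the reacting atoms C3, N4, C8 and C9 form a ring of four atoms, and the structure has a single imaginary frequency of 468i cm-1. For the new bond the optimised saddle point shows a C8-C9 distance of 1.90 Å at the transition state, on its way to a C8-C9 distance of 1.44 Å at the product end of the path. On this contact: the blind forecast of 1.85 Å for C8-C9 at the transition state was 0.05 Å too short, which counts as a hit. The bond that is given up starts from an N4-C8 distance of 1.37 Å at the reactant end of the path, and the calculation finds an N4-C8 distance of 2.22 Å at the transition state. The forecast of 2.05 Å for N4-C8 was 0.17 Å too short.

A length says where the atoms are; how much bonding is left between them is a separate question. A word on definitions: the bond orders are of Wiberg's kind, in the IAO basis and the charges are IAO charges, at B3LYP-D3(BJ)/def2-SVP. The saddle point carries a C8-C9 bond order of 0.38 at the transition state and an N4-C8 bond order of 0.23. The side arm is also adjusting, with an N4-C3 bond order of 1.51 and a C3-C9 bond order of 1.20. Turned into progress, C8-C9 has made 38% of its change in bond order, and N4-C8 has made 82% of its change in bond order. As for the sequence, along the path N4-C8 changes before C8-C9, and the path has a single stage. The motion across the top is shared out differently: C8-C9 makes up 79% of the stretching of the two forming and breaking bonds in the imaginary mode. The nitrogen that is released can be followed by its charge, which is -0.28 e on N4 at the reactant end of the path and -0.56 e on N4 at the transition state. Over both bonds, the two forming and breaking bonds have made 60% of their change in bond order on average. Where the saddle point lies along the path: the blind forecast that the transition state would be late does not hold: this is a central transition state.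

What remains is the cost. For the energies, what follows is electronic energy at ωB97M-V/def2-TZVP on geometries from B3LYP-D3(BJ)/def2-SVP in the gas phase wherever nothing else is named, with each barrier counted from the minimum at the reactant end of the path. Between starting material and product the calculation gives a reaction energy in electronic energy between the minima at the two ends of the path at ωB97M-V/def2-TZVP//B3LYP-D3(BJ)/def2-SVP in the gas phase that comes to 35.8 kcal/mol. The climb to the saddle point comes out as a barrier in electronic energy above the minimum at the reactant end of the path at ωB97M-V/def2-TZVP//B3LYP-D3(BJ)/def2-SVP in the gas phase that comes to 78.4 kcal/mol. Set against that figure, the blind forecast of 70.0 kcal/mol for the barrier in electronic energy above the minimum at the reactant end of the path at ωB97M-V/def2-TZVP//B3LYP-D3(BJ)/def2-SVP in the gas phase was 8.4 kcal/mol too low.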